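The trifluoromethyl member: `FC(F)(F)[C:3]([O:5][CH2:6][CH:8]=[CH2:4])=[S:2]>>FC(F)(F)[C:3](=[O:5])[S:2][CH2:4][CH:8]=[CH2:6]`. The isopropyl member: `CC(C)[C:3]([O:5][CH2:6][CH:8]=[CH2:4])=[S:2]>>CC(C)[C:3](=[O:5])[S:2][CH2:4][CH:8]=[CH2:6]`. The two reactions shown share their class: either one, taken from left to right as drawn, is a [3,3] rearrangement of an O-allylic thiono compound to the S-allylic thiolo compound, drawn as one step.

In both reactions the same six labelled atoms bear every bond that changes: S2, C3, O5, C6, C8 and C4. On the left-hand side of each reaction stands a thiono compound: C3 is doubly bonded to S2 and singly bonded to O5, and O5 carries an allyl chain through its methylene end C6, with the alkene between C8 and C4. On the right-hand side stands a thiolo compound: C3 is doubly bonded to O5 and singly bonded to S2, and S2 carries the allyl chain through C4, with the alkene between C8 and C6. The right-hand side has the new bond S2-C4, and O5-C6 is gone. C3-O5 rises to a double bond, and S2-C3 drops to a single bond. C6-C8 rises to a double bond, and C8-C4 drops to a single bond. The one group changed is a trifluoromethyl group in the trifluoromethyl member and an isopropyl group in the isopropyl member. On both sides it is bonded directly to C3, an atom whose bonds change; S2 and O5 stand next to that position, and C6, C8 and C4 lie further off.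

For both members the reaction energy is taken between the reactant and the product, each at its lowest located minimum, right-hand side less left-hand side; the four reaction energies are electronic energies, computed for the gas phase; the four numbers rest on the structures optimised at B3LYP-D3(BJ)/def2-SVP; reaction energies are ranked with their signs, the more negative being the lower, and not ranked at 1.0 kcal/mol or less apart. The trifluoromethyl member has a reaction energy of -11.4 kcal/mol at B3LYP-D3(BJ)/def2-SVP, the isopropyl member one of -12.3 kcal/mol, 0.9 kcal/mol from each other: no lower member is named. At B3LYP-D3(BJ)/def2-TZVP the reaction energy of the trifluoromethyl member is -13.7 kcal/mol and that of the isopropyl member -14.9 kcal/mol: the isopropyl member is lower in reaction energy by 1.2 kcal/mol. The isopropyl member's reaction energy less the trifluoromethyl member's equals the energy of an exchange on paper, in which the isopropyl member's reaction runs forwards and the trifluoromethyl member's backwards. The shifts from B3LYP-D3(BJ)/def2-SVP to B3LYP-D3(BJ)/def2-TZVP are -2.3 kcal/mol (the trifluoromethyl member) and -2.6 kcal/mol (the isopropyl member); the difference reads -0.9 kcal/mol at B3LYP-D3(BJ)/def2-SVP and -1.2 kcal/mol at B3LYP-D3(BJ)/def2-TZVP and so changes by 0.3 kcal/mol. For this class the count runs over 143 pairs, which draw on 121 reactions: the median sizes are 2.5 kcal/mol for the shift of a reaction energy and 0.4 kcal/mol for the change of a difference; in eight pairs out of ten the change stays at 0.7 kcal/mol or less; for the 64 pairs that can be ranked at B3LYP-D3(BJ)/def2-SVP, the ranking at B3LYP-D3(BJ)/def2-TZVP is the same in 52, reversed in none and too close to call in 12; the pairs counted for the class include this pair. For a pair of the class that was not counted, the difference at B3LYP-D3(BJ)/def2-SVP is kept as the estimate at B3LYP-D3(BJ)/def2-TZVP, with 0.7 kcal/mol either way covering eight cases out of ten; the ranking is kept in 52 of 64 ranked pairs; single reaction energies are shifted at least twice as much, 2.5 kcal/mol against 0.4 kcal/mol in the median; agreement between the two settings is counted; the accuracy of either level is a separate matter. For this pair the rule is off by 0.3 kcal/mol, a miss within the 0.7 kcal/mol that covers eight pairs in ten; the call is too close at B3LYP-D3(BJ)/def2-SVP; at B3LYP-D3(BJ)/def2-TZVP the lower reaction energy belongs to the isopropyl member.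

How often such an estimate holds was counted on some computed cases of the class; for further cases it may hold less often.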